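How high is the barrier when `C/[CH:5]=[S+:6]/[O-:1]` adds to `[CH2:9]=[CH2:3]`, and how much does that number depend on the level of theory?

Start with the ring of atoms in which the bonds change. At the saddle point, five atoms make up that ring: O1, S6 and C5 from `C/C=[S+]/[O-]`, and C9 and C3 from `C=C`. Write the reaction out with its labels: `C/[CH:5]=[S+:6]/[O-:1].[CH2:9]=[CH2:3]>>C[C@@H:5]1[S:6][O:1][CH2:3][CH2:9]1`. Two bonds form, C5-C9 and O1-C3. C5-S6 drops to a single bond, and C9-C3 drops to a single bond. The methyl group stays on C5 throughout. Read the product `C[C@H]1CCOS1` as drawn and you find a ring of five atoms, with sulfur and oxygen bonded to each other.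

The saddle point and the minima on both sides were optimised at B3LYP-D3(BJ)/def2-SVP. Every other level here is a single point on those geometries.

Two questions are open. How high does the saddle point stand above the starting molecules, and how much energy does the whole step release? And what do other levels give for these two quantities?

What follows is electronic energy at B3LYP-D3(BJ)/def2-SVP in the gas phase wherever nothing else is named, with each barrier counted from the separated molecules. For the climb to the saddle point, the calculation gives a 10.0 kcal/mol barrier in electronic energy above the separated molecules at B3LYP-D3(BJ)/def2-SVP in the gas phase. The whole step, from the two reactants to `C[C@H]1CCOS1`, comes out with a reaction energy of -45.2 kcal/mol in electronic energy between the separate, relaxed molecules of the two sides at B3LYP-D3(BJ)/def2-SVP in the gas phase.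

Now take the next level, M06-2X/6-311+G(d,p). For the climb, this single point yields a 14.4 kcal/mol barrier in electronic energy above the separated molecules at M06-2X/6-311+G(d,p)//B3LYP-D3(BJ)/def2-SVP in the gas phase. The whole step has a reaction energy of -48.2 kcal/mol in electronic energy between the separate, relaxed molecules of the two sides at M06-2X/6-311+G(d,p)//B3LYP-D3(BJ)/def2-SVP in the gas phase. Set against B3LYP-D3(BJ)/def2-SVP, M06-2X/6-311+G(d,p)//B3LYP-D3(BJ)/def2-SVP raises the barrier, counted from the separated molecules, by 4.3 kcal/mol, both in electronic energy in the gas phase.

One more level remains. Its single point on the saddle point yields a 9.4 kcal/mol barrier in electronic energy above the separated molecules at PBE0-D3(BJ)/def2-SVP//B3LYP-D3(BJ)/def2-SVP in the gas phase. For the whole step, the calculation has a reaction energy of -52.5 kcal/mol in electronic energy between the separate, relaxed molecules of the two sides at PBE0-D3(BJ)/def2-SVP//B3LYP-D3(BJ)/def2-SVP in the gas phase. Set against B3LYP-D3(BJ)/def2-SVP, PBE0-D3(BJ)/def2-SVP//B3LYP-D3(BJ)/def2-SVP moves the barrier, counted from the separated molecules, by 0.6 kcal/mol, which counts as about the same, both in electronic energy in the gas phase. Outside that comparison, ωB97M-V/def2-TZVP, which benchmarks usually find more accurate, gives this step a barrier of 20.3 kcal/mol and a reaction energy of -36.1 kcal/mol on the same geometries.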